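Question: in the step `c1cc(C2CC2)c[n:3]c1.C[C:2]1(C(F)(F)F)[O:6][O:4]1>>c1cc(C2CC2)c[n+:3]([O-:6])c1.C[C:2](C(F)(F)F)=[O:4]`, which bonds are new on the product side, which are gone, and between which labelled atoms?

Answer: N3, the nitrogen of `c1cncc(C2CC2)c1`, has two ring carbons as neighbours, each bearing a hydrogen, and a cyclopropyl group stands on the next ring carbon along one side. C2 of `C[C:2]1(C(F)(F)F)[O:6][O:4]1` bears a methyl group and a trifluoromethyl group and is bonded to O4 and O6, which are also bonded to each other. The nitrogen compound is a six-membered ring of five carbons and one nitrogen; the other reactant is a three-membered ring of one carbon and two oxygens.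

As drawn, from left to right, this step is an oxidation of a pyridine at nitrogen to its N-oxide by a dioxirane.

On the product side stand `[O-:6][n+:3]1cccc(C2CC2)c1` and `C[C:2](=[O:4])C(F)(F)F`. The first carries O6 on N3, with a formal positive charge on N3 and a formal negative charge on O6, and is neutral overall. The second is a ketone, with O4 as the carbonyl oxygen on C2. N3-O6 is the new bond. Two bonds are gone: O6-O4 and O6-C2. O6 leaves both of its partners and passes to N3, where its one neighbour is N3. O4-C2 rises to a double bond. N3 has three neighbours on the product side: its two ring carbons and O6. C2 has four neighbours on the reactant side and three on the product side: the methyl carbon, the trifluoromethyl carbon and O4.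

The two levels differ in how the energy is computed, not in the structures: the geometries are those of B3LYP-D3(BJ)/def2-SVP; a reaction energy is the difference between the separate, relaxed molecules of the two sides; the energies are electronic, in the gas phase.

At B3LYP-D3(BJ)/def2-SVP this step's reaction energy is -34.5 kcal/mol; at ωB97M-V/def2-TZVP it is -28.4 kcal/mol; the shift is +6.1 kcal/mol.

In this class, with 36 steps counted, shifts run from +6.2 kcal/mol to +7.7 kcal/mol in eight cases of ten, with a median of +6.8 kcal/mol; this step is among those counted and lies under that span.

For a further step in this class, its reaction energy at B3LYP-D3(BJ)/def2-SVP plus 6.8 kcal/mol stands for the one at ωB97M-V/def2-TZVP, usually to within 0.9 kcal/mol (how far that span reaches from its median); the margin tells how well the one level can stand in for the other in this class, not how accurate either is.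

Applied to this step, the rule turns -34.5 kcal/mol into -27.7 kcal/mol (plus 6.8 kcal/mol), where ωB97M-V/def2-TZVP gives -28.4 kcal/mol; the two values lie 0.7 kcal/mol apart, inside the margin; the rule aside, 6.1 kcal/mol separates the value at B3LYP-D3(BJ)/def2-SVP from the value at ωB97M-V/def2-TZVP; since the margin is the span's longer side, a step beyond the end nearer the median can still lie inside it.

How often such an estimate holds was counted on some computed cases of the class; for further cases it may hold less often.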